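`C[C:6](N)([NH:9][C:1](=O)O)[CH3:2]`

C2-C1 has to form, C6-C2 has to break and N9-C1 has to break, and these bonds run between the labelled atoms of this reaction: `C[C:6](N)([NH:9][C:1](=O)O)[CH3:2]>>[H]/[N:9]=[C:6](\C)N.O=[C:1](O)[CH3:2]`. The steps classed with this one are steps that start from one molecule, taken from two public data sets and computed anew; they share one pattern of bonds with it: a carbon-carbon bond forms, a carbon-carbon bond breaks, a carbon-nitrogen bond breaks and a carbon-nitrogen single bond becomes a double bond. The class takes in which changing bonds share an atom and leaves out all else in a structure; in size the members go up to 10 non-hydrogen atoms. The reactant is built around C6, a carbon with four single bonds: to the methyl carbon C2, to a second methyl group, to an amino group and to N9. N9 carries one hydrogen and links C6 to C1, the carbon of a carbamic acid group, which bears a carbonyl oxygen and a hydroxyl group. C2 carries three hydrogens and has C6 as its one carbon neighbour. In this step C6-C2 breaks and C2-C1 forms, which hands the methyl carbon over from C6 to C1. N9-C1 breaks, and the molecule comes apart into two products. C6-N9 rises to a double bond. At the saddle point the reacting atoms C1, C2, C6 and N9 form a ring of four atoms. One product is acetamidine, new in it the double bond at N9, which bears one hydrogen. The other is acetic acid, where C1 now bears the methyl carbon C2. Gas phase, electronic energies, barriers from the minimum at the reactant end of the path; the geometries come from B3LYP-D3(BJ)/def2-SVP. At B3LYP-D3(BJ)/def2-SVP this step's barrier is 81.8 kcal/mol, at ωB97M-V/def2-TZVP 86.0 kcal/mol: a move by +4.2 kcal/mol. That move has a median of +2.0 kcal/mol in its class (162 steps computed alike) and runs from -2.4 kcal/mol to +4.5 kcal/mol in eight of ten: this step lies inside that span. Here the allowance outweighs the class's median move, +2.0 kcal/mol; what carries over to a next step computed alike is the barrier at B3LYP-D3(BJ)/def2-SVP plus the class's median, with an allowance of 4.4 kcal/mol, as an estimate of the barrier at ωB97M-V/def2-TZVP: eight of ten or more of the counted steps lay inside. Left as it stands, this step's 81.8 kcal/mol at B3LYP-D3(BJ)/def2-SVP lies 4.2 kcal/mol from its barrier at ωB97M-V/def2-TZVP; the class's median added gives a sum of 83.8 kcal/mol, 2.2 kcal/mol away: within the allowance. The 162 steps counted include this step.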